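`C[C@@H:9]1[C:3](=O)[CH:5]=[C:8]1c1c(F)c(F)c(F)c(F)c1F`

How does exchanging the pentafluorophenyl group on C8 for an ethoxycarbonyl group alter the opening of this ring? Apart from the opposite configurations drawn at C9, which do not affect the energies, the single change between the two structures is that one group on C8; everything else in the two molecules is identical. The pentafluorophenyl member reacts as `C[C@@H:9]1[C:3](=O)[CH:5]=[C:8]1c1c(F)c(F)c(F)c(F)c1F>>C/[CH:9]=[C:8](/c1c(F)c(F)c(F)c(F)c1F)[CH:5]=[C:3]=O`, and the ethoxycarbonyl member as `CCOC(=O)[C:8]1=[CH:5][C:3](=O)[C@@H:9]1C>>CCOC(=O)/[C:8]([CH:5]=[C:3]=O)=[CH:9]/C`. Each reactant holds a four-membered ring with a ketone carbonyl in it. In both members C3-C9 breaks, the one bond lost as drawn. C3-C5 rises to a double bond, C8-C9 rises to a double bond, and C5-C8 drops to a single bond. The varied group stands on C8, which keeps its neighbours C5 and C9 throughout. C9 is one end of the breaking bond, and C8 is bonded to C9: the change sits next to a reacting atom.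

Three questions are open. How high is the barrier in each member? How far has C3-C9 come at the transition state, and what charge do C3 and C9 carry there? Where does each reaction end relative to its reactant?

For the energies, the setting, unless another is named: electronic energy, ωB97M-V/def2-TZVP//B3LYP-D3(BJ)/def2-SVP, the gas phase; a barrier is measured from the reactant at its lowest located minimum. Turning to the barrier, from the pentafluorophenyl member to the ethoxycarbonyl member the barrier in electronic energy above the reactant at its lowest located minimum at ωB97M-V/def2-TZVP//B3LYP-D3(BJ)/def2-SVP in the gas phase goes down by 1.9 kcal/mol, from 33.7 kcal/mol to 31.8 kcal/mol.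

The transition states come next, with the breaking bond C3-C9 and its two end atoms in view. Bond orders are Wiberg bond orders in the IAO basis and charges are IAO charges, at B3LYP-D3(BJ)/def2-SVP. Set side by side, the two members are about the same in the share of its change in bond order that C3-C9 has made, the charge on C3 and the charge on C9, all at the transition state.

Each product is an open chain, with C9 double-bonded to C8 and C3 double-bonded to both C5 and its oxygen. For these end points, the reaction energy in electronic energy between the reactant and the product, each at its lowest located minimum at ωB97M-V/def2-TZVP//B3LYP-D3(BJ)/def2-SVP in the gas phase for the pentafluorophenyl member, 1.3 kcal/mol, is higher than that for the ethoxycarbonyl member, -7.0 kcal/mol. Read at the level of the geometries, the barrier in electronic energy above the reactant at its lowest located minimum at B3LYP-D3(BJ)/def2-SVP in the gas phase for the pentafluorophenyl member, 30.7 kcal/mol, is higher than that for the ethoxycarbonyl member, 28.5 kcal/mol.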